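The forecaster thought at once of a hydrogen shift tied to a ring opening. It pictured the reacting atoms as a tight array of four centres, and it reasoned that such an array should be costly for a migrating hydrogen.

What do the drawn structures say? The reactant is `[H]/N=[C:4]1/CO[C@H:8](C)[O:7]1`, a ring of five atoms in which O7 sits between C4 and C8. C4 carries the exocyclic double bond to nitrogen. C8 carries a methyl group, H8 and the second ring oxygen. The product is `[H]/N=[CH:4]/CO[C:8](C)=[O:7]`, an open chain. Between the two pictures C4-H8 forms, C8-H8 breaks and C4-O7 breaks, and C8-O7 rises to a double bond. The atoms C4, H8, C8 and O7 make up the ring of four at the saddle point.

What was thought to ease the cost? The forecaster argued that the two oxygens on C8 should make H8 ready to leave as a hydride. It reasoned that C4 could take up that hydride. It expected the opening of the ring and the new ester group to help as well, and it concluded that the barrier should stay clear of the extreme.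

Where would the saddle point lie? The forecaster reasoned that the geometry of the four centres would hold both bond changes near the middle of their change. It expected the new bond to hydrogen to be still stretched, and it expected the bond from C4 to oxygen to be clearly lengthened.

What does the geometry look like? The calculation gives, at the saddle point, lengths of 1.51 Å for C4-H8 and 1.33 Å for C8-H8 and 1.97 Å for C4-O7 at the transition state. For reference, the calculation has C8-H8 at 1.10 Å in the reactant as the data set optimised it and C4-O7 at 1.36 Å. The new bond is found as C4-H8 at 1.10 Å in the product as the data set optimised it. The saddle point has a single imaginary frequency of 1386i cm-1.

How far has each bond come? A word on terms: by bond order is meant the Wiberg bond order in the IAO basis, by charge the IAO charge, at B3LYP-D3(BJ)/def2-SVP on the data set's geometries. On the two bonds at C4: C4-H8 stands at 33% of its change in bond order at the transition state, and C4-O7 stands at 70% of its change in bond order. On the bond that gives up the hydrogen: C8-H8 stands at 46% of its change in bond order. Over the set, on average the three forming and breaking bonds stand at 50% of their change in bond order. The calculation also finds C8-O7 with a bond order of 1.28.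

What happens to the charges? The migrating hydrogen carries 0.11 e on H8 in the reactant as the data set optimised it and 0.01 e on H8 at the transition state. The oxygen carries -0.36 e on O7 in the reactant as the data set optimised it and -0.56 e on O7 at the transition state.

How high is the barrier? On the convention: barriers are counted from the reactant as the data set optimised it; unless something else is named they are given in electronic energy, in the gas phase, at ωB97X-D3/def2-TZVP. The energies at ωB97X-D3/def2-TZVP are those of the data set of Grambow, Pattanaik and Green; the set checked that the motion of the imaginary mode fits the bonds that change and reports no path followed down from the saddle point; bond orders, charges and any energy named at B3LYP-D3(BJ)/def2-SVP are ours, on the data set's geometries. The calculation gives a barrier of 84.2 kcal/mol in electronic energy at ωB97X-D3/def2-TZVP in the gas phase (above the reactant as the data set optimised it). Between the two sides it gives a reaction energy of -2.6 kcal/mol in electronic energy at ωB97X-D3/def2-TZVP in the gas phase (between the two sides as the data set optimised them). For the way back it gives a reverse barrier of 86.8 kcal/mol in electronic energy at ωB97X-D3/def2-TZVP in the gas phase (above the product as the data set optimised it).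

What became of each guess? On the energy: the blind forecast of 46.0 kcal/mol for the barrier in electronic energy at ωB97X-D3/def2-TZVP in the gas phase (above the reactant as the data set optimised it) came out 38.2 kcal/mol too low. On the new bond to hydrogen: the blind forecast of 1.48 Å for C4-H8 at the transition state came out 0.03 Å too short, which counts as a hit. On the bond that opens the ring: the forecast of 1.90 Å for C4-O7 came out 0.07 Å too short, which counts as a hit. On the look of the saddle point: the blind forecast that the transition state would be central holds: this is a central transition state.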